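Question: which bonds change between the labelled atoms in `[H]/[N:6]=[C:2](\C)[C:3](=[O:8])[NH:1]O>>C[C:2]([NH:6][NH:1]O)=[C:3]=[O:8]`, and what margin belongs on the barrier of a further step of its class?

As drawn, C2 carries a methyl group and is double-bonded to the imine nitrogen N6, which bears one hydrogen; next to C2 stands the carbonyl carbon C3, which carries O8 and the amide nitrogen N1, and N1 bears one hydrogen and a hydroxyl group.

In this step a nitrogen-nitrogen bond forms, a carbon-nitrogen bond breaks, a carbon-carbon single bond becomes a double bond and a carbon-nitrogen double bond becomes a single bond; the steps of its class, steps that start from one molecule, taken from a public data set and computed anew, all share this pattern of bonds between the same elements. Membership goes by the changing bonds and by which of them share an atom, not by what else the molecule bears; the largest member has 9 non-hydrogen atoms.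

The reactant is one open chain, and its two nitrogens stand on the neighbouring carbons C2 and C3. N1-N6 forms between these nitrogens and N1-C3 breaks, so N1 ends up bound to N6 in place of C3. C3-C2 rises to a double bond and C2-N6 drops to a single bond. At the saddle point, N1, N6, C2 and C3 form a ring of four atoms, and O8 lies outside it. The product is new in two places: a ketene, in which C3 is double-bonded to both C2 and O8, and a nitrogen-nitrogen chain, in which N6 bears one hydrogen and C2 and is bonded to N1, the nitrogen with the hydroxyl group.

One level throughout, B3LYP-D3(BJ)/def2-SVP, gas phase, geometries and harmonic frequencies included; in this class one molecule passes through the saddle point; each barrier is taken from the minimum at the reactant end of the path. Vibrations keep half a quantum each even at absolute zero: the zero-point energy; its change on the way to the saddle point goes into the barrier. This step's barrier goes from 85.2 kcal/mol in electronic energy to 83.6 kcal/mol with zero-point energy: by -1.6 kcal/mol. 56 of this class's steps give a median correction of -2.1 kcal/mol; their middle four fifths span -2.8 kcal/mol to -1.5 kcal/mol; the step told here lies inside that range. Taking 2.1 kcal/mol off the electronic barrier of each of these steps gave the one with zero-point energy to within 0.7 kcal/mol in at least four cases in five: the margin to keep. What the median correction gives here, 83.1 kcal/mol, misses the computed 83.6 kcal/mol by 0.5 kcal/mol: inside the margin.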